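Notes on this step. Start with what the forecaster had in hand. It could see the two structures, the bonds that change, the level, the medium and the question; it could see no number of the calculation.

The step as drawn: `C[N-:8][N:3]([CH:9]=[NH2+])[CH3:7]>>C/[N:8]=[N:3]\[CH:9](N)[CH3:7]`.

Reading the left side, N8 carries the negative charge and a methyl group. N3 stands next to it and bears the methyl carbon C7 and also C9. C9 is doubly bonded to a positively charged nitrogen. On the right side N3 and N8 share a double bond, C7 sits on C9, and C9 carries a neutral amino group. So C9-C7 forms, C7-N3 breaks and N3-N8 rises to a double bond.

The forecaster pictured a methyl shift from N3 to the neighbouring C9 in one motion. It reasoned that the anionic N8 would push electron density toward N3 and that N3 would then have to shed a substituent. The forecaster expected C7 to leave toward the positively charged unit at C9. It argued that both charges would vanish in that motion, so the driving force should be very large. The forecaster thought a migrating methyl group would pay an intrinsic cost, having no pi system to bridge the two centres. It judged that this cost would keep a real barrier in place, while the push from N8 and the pull at C9 should lower it. From the large driving force the forecaster inferred an early transition state. It expected C7-N3 to be only moderately stretched there and C9-C7 to be still long.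

Now the calculation. For the energies, the level is M06-2X/def2-TZVP//B3LYP-D3(BJ)/def2-SVP in the gas phase and the energies are given in electronic energy, unless something else is named; a barrier is counted from the minimum at the reactant end of the path.

The calculation gives a barrier of 49.0 kcal/mol in electronic energy above the minimum at the reactant end of the path at M06-2X/def2-TZVP//B3LYP-D3(BJ)/def2-SVP in the gas phase. The blind forecast of 22.0 kcal/mol for the barrier in electronic energy above the minimum at the reactant end of the path at M06-2X/def2-TZVP//B3LYP-D3(BJ)/def2-SVP in the gas phase lies 27.0 kcal/mol under the calculated value. Between the two ends of the step lies a reaction energy in electronic energy between the minima at the two ends of the path at M06-2X/def2-TZVP//B3LYP-D3(BJ)/def2-SVP in the gas phase that comes to -16.0 kcal/mol.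

On to the saddle point, which carries a single imaginary frequency of 406i cm-1, and of the stretching of the two forming and breaking bonds in the imaginary mode, C7-N3 makes up 75%. The path has a single stage.

The bond that breaks runs from C7-N3 measuring 1.46 Å at the reactant end of the path to C7-N3 measuring 2.07 Å at the transition state. The forecast of 1.90 Å for C7-N3 is 0.17 Å shorter than the calculated value.

The new bond settles at C9-C7 measuring 1.53 Å at the product end of the path. The optimised saddle has C9-C7 measuring 2.30 Å at the transition state. The forecast of 2.20 Å for C9-C7 is 0.10 Å shorter than the calculated value and counts as a hit.

For the next part, the bond orders are of Wiberg's kind, in the IAO basis and the charges are IAO charges, at B3LYP-D3(BJ)/def2-SVP.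

The migrating carbon carries a charge of -0.27 e on C7 at the reactant end of the path, then a charge of -0.43 e on C7 at the transition state. Its old partner carries a charge of 0.10 e on N3 at the reactant end of the path, then a charge of -0.05 e on N3 at the transition state. Its new partner carries a charge of -0.02 e on C9 at the reactant end of the path, then a charge of 0.09 e on C9 at the transition state.

How far have the bonds come? The two that carry the methyl group show C7-N3 with a bond order of 0.36 and C9-C7 with a bond order of 0.28. The chain through N3 shows N3-N8 with a bond order of 1.54 and C9-N3 with a bond order of 1.34. C7-N3 has made 64% of its change in bond order, and C9-C7 has made 28% of its change in bond order. On average the two forming and breaking bonds stand at 46% of their change in bond order, with a synchronicity of 0.61 at the transition state. C7-N3 is further along than C9-C7 at the transition state. The blind forecast that the transition state would be early does not hold: this is a central transition state.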